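`C[BH-:6](C)[N+:7](c1ccco1)=[C:1](C)C>>C[B:6](C)[N:7](c1ccco1)[CH:1](C)C`

`COC[N+:7]([BH-:6](C)C)=[C:1](C)C>>COC[N:7]([B:6](C)C)[CH:1](C)C`

One class holds both reactions shown: taken from left to right as drawn, either one is a hydride shift from boron to carbon in the Lewis adduct of a borane and an imine.

Single change between the two structures: the group on N7, which is 2-furyl in the 2-furyl member and methoxymethyl in the methoxymethyl member. Left-hand side of each reaction, one molecule: B6 carries two methyl groups, H6 and N7, with a formal negative charge on B6; N7 has a formal positive charge and a double bond to C1; C1 carries two methyl groups. Right-hand side, again one molecule, with the formal charges gone from B6 and N7: B6 is three-coordinate, bearing its two methyl groups and N7, and C1 is a saturated carbon bearing the former H6, N7 and its two methyl groups. The bond changes are the same in both members: H6-C1 forms, B6-H6 breaks, and C1-N7 drops to a single bond. Where the group sits, on both sides and in both members: directly on N7, an atom whose bonds change, and next to B6 and C1. In the 2-furyl member, N7 is bonded to the furan ring carbon next to the ring oxygen. In the methoxymethyl member, N7 is bonded to a methylene carbon, and that carbon holds the methoxy oxygen.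

Gas phase and electronic energy are common to the four reaction energies; right-hand side less left-hand side, taken between the reactant and the product, each at its lowest located minimum: that is either member's reaction energy; reactants and products keep the structures optimised at B3LYP-D3(BJ)/def2-SVP, at whichever level their energy is computed; reaction energies are ranked with their signs, the more negative being the lower, and not ranked at 1.0 kcal/mol or less apart.

Taken at M06-2X/def2-TZVP, the reaction energy is -37.0 kcal/mol in the 2-furyl member's case and -32.3 kcal/mol in the methoxymethyl member's; the 2-furyl member's reaction energy is the lower of the two, by 4.7 kcal/mol.

The 2-furyl member has a reaction energy of -36.4 kcal/mol at ωB97M-V/def2-TZVP, the methoxymethyl member one of -32.1 kcal/mol: a difference of 4.3 kcal/mol, and the 2-furyl member lies lower.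

The difference, the methoxymethyl member's reaction energy less the 2-furyl member's, is what a formal exchange would cost or give: the methoxymethyl member's reaction forwards together with the 2-furyl member's backwards.

The shifts from M06-2X/def2-TZVP to ωB97M-V/def2-TZVP are +0.6 kcal/mol (the 2-furyl member) and +0.2 kcal/mol (the methoxymethyl member); with its sign, the difference is +4.7 kcal/mol before and +4.3 kcal/mol after the change, 0.4 kcal/mol apart.

Within the class (115 counted pairs from 80 reactions), this change of level shifts a reaction energy by 0.6 kcal/mol and the difference within a pair by 0.2 kcal/mol, median sizes; in eight pairs out of ten the difference changes by at most 0.4 kcal/mol; 82 pairs can be ranked at M06-2X/def2-TZVP, and at ωB97M-V/def2-TZVP the ranking is unchanged in 78, reversed in none and lost, as too close, in 4; this pair was itself counted.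

For a pair of the class that was not counted, the difference at ωB97M-V/def2-TZVP can be put equal to the one at M06-2X/def2-TZVP, a rule that is off by 0.4 kcal/mol or less eight times out of ten; of the 82 ranked pairs the ranking survives in 78; single reaction energies are shifted at least twice as much, 0.6 kcal/mol against 0.2 kcal/mol in the median; whether either level is right in itself, these counts do not say.

In this pair the difference changes by 0.4 kcal/mol, within the rule's 0.4 kcal/mol; the 2-furyl member stays the lower member, at M06-2X/def2-TZVP and at ωB97M-V/def2-TZVP.

How often such an estimate holds was counted on some computed cases of the class; for further cases it may hold less often.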